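Bonds to make and break in `C[Si](C)(C)c1cc[c:8](-[c:6]2[n:9][o:5][c:2](=O)[o:1]2)o1>>C[Si](C)(C)c1cc[c:8]([N:9]=[C:6]=[O:1])o1.O=[C:2]=[O:5]`: C8-N9 forms; C8-C6, N9-O5 and C2-O1 break. The step drawn here, read from left to right, is a loss of carbon dioxide from a dioxazolone to an isocyanate (the Lossen type).

The reactant, as drawn: a furan with a substituent on each of the two carbons bonded to the furan oxygen. One substituent is a trimethylsilyl group. The other is the dioxazolone, attached through its carbon C6 to the furan carbon C8. The dioxazolone is a five-membered ring. Going round it from C6, the atoms are N9, O5, C2 and O1, and O1 closes back onto C6. C6 has a double bond to N9 and a single bond to O1. N9 carries nothing beyond its two ring neighbours. C2 is bonded to both ring oxygens, O5 and O1, and carries a third oxygen as a carbonyl.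

Now the changes. C8 trades C6 for N9 as its partner outside the furan, and it keeps its two furan neighbours. The ring is cut at N9-O5 and at C2-O1, so it comes apart into two pieces: one holds N9, C6 and O1, the other holds C2, O5 and the carbonyl oxygen. C6-O1 rises to a double bond, and O5-C2 rises to a double bond. The furan now carries an isocyanate group on C8, with N9 bonded to C8 and C6 ending in O1, while the trimethylsilyl group stays where it was. C2 leaves as carbon dioxide, with a double bond to each of its two oxygens.

Both barriers are electronic energies in the gas phase, counted from the reactant at its lowest located minimum, on geometries from B3LYP-D3(BJ)/def2-SVP. -4.7 kcal/mol: by so much this step's barrier moves from M06-2X/def2-TZVP, 48.3 kcal/mol, to ωB97M-V/def2-TZVP, 43.6 kcal/mol. Of its class 132 steps are computed alike: for them that move has a median of -4.2 kcal/mol, and eight of ten lie between -4.8 kcal/mol and -3.6 kcal/mol: this step lies inside that span. In eight of ten or more of these steps the class's median, added to the barrier at M06-2X/def2-TZVP, gave the barrier at ωB97M-V/def2-TZVP to within 0.6 kcal/mol: on a next step of the class computed alike allow for that much. Tried on this step: 44.1 kcal/mol expected, 43.6 kcal/mol found at ωB97M-V/def2-TZVP: off by 0.5 kcal/mol, inside the allowance.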